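Here is the step, and you start from the groups drawn on and next to its reacting atoms: `C[C:6](=[N+:2]=[CH-:8])[CH2:4][CH2:3]C>>C[C:6](/[N:2]=[CH:8]\[CH2:3]C)=[CH2:4]`. A carbon-carbon bond forms, a carbon-carbon bond breaks, a carbon-carbon single bond becomes a double bond and a carbon-nitrogen double bond becomes a single bond: this step and the other members of its class, steps that start from one molecule, taken from a public data set and computed anew, share this pattern of bonds. Membership goes by the changing bonds and by which of them share an atom, not by what else the molecule bears; the largest member has 9 non-hydrogen atoms. What does the reactant look like? It is an open chain with a cumulated core: C6 is doubly bonded to N2, and N2 is doubly bonded to C8. N2 carries the formal positive charge, and C8, at the end of the chain, carries the formal negative charge and one hydrogen. C6 bears a methyl group and the methylene C4. C4 is joined to another methylene, C3, and C3 carries a methyl group. Which atoms react? Read the labels across the arrow. C3 starts on C4 and ends on C8, taking its methyl group along: C3-C8 forms and C3-C4 breaks. What happens at C6? C6-C4 rises to a double bond, and C6-N2 drops to a single bond. And what is new in the product? It is neutral: C4 is now a methylene end on C6, C8 bears an ethyl group and one hydrogen, and N2 links C6 and C8. Barriers from the minimum at the reactant end of the path, in electronic energy, in the gas phase, on geometries optimised at B3LYP-D3(BJ)/def2-SVP. The barrier of this step: 64.3 kcal/mol at M06-2X/def2-TZVP; 62.7 kcal/mol at ωB97M-V/def2-TZVP; the move, -1.6 kcal/mol. Eight of ten of the 38 steps of its class computed alike show a move between -2.1 kcal/mol and -0.3 kcal/mol, with a median of -1.1 kcal/mol: this step lies inside that span. For a next step of this class computed alike, add the class's median to its barrier at M06-2X/def2-TZVP and allow 1.0 kcal/mol either way for the barrier at ωB97M-V/def2-TZVP: it held in eight of ten or more of these steps. With nothing added this step's barriers at M06-2X/def2-TZVP and at ωB97M-V/def2-TZVP lie 1.6 kcal/mol apart; adding the median gives 63.2 kcal/mol and leaves 0.5 kcal/mol: within the allowance. This step is one of the 38 steps counted.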